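How far along its path does the saddle point of this step lie, and where does it stand among the steps of its class?

Let us start at the reactant end of the path, where no bond has begun to change yet. The reaction, with its atoms labelled, is `[CH:1]#[N+:7][NH-:3].C[CH:8]=[O:4]>>C[C@@H:8]1[NH:3][N:7]=[CH:1][O:4]1`. As drawn, from left to right, this step is a 1,3-dipolar cycloaddition of a nitrile imine to a carbonyl group.

Take the left-hand molecule. It is a chain of three heavy atoms: C1, N7 and N3. C1 carries one hydrogen and is joined to N7 by a triple bond. N7 carries the formal positive charge and has no neighbours beyond C1 and N3. N3 is joined to N7 by a single bond, carries one hydrogen and holds the formal negative charge. Each end of this chain thus bears a hydrogen and no other group.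

The second molecule is acetaldehyde. Its carbonyl carbon C8 carries one hydrogen and a methyl group, and it is joined to O4 by a double bond. O4 bears nothing else. Of the reacting atoms, C8 is thus the one that carries a carbon group.

Now read across to the product. Two new bonds join the ends of the chain to the two atoms of the carbonyl group. C1-O4 forms, linking the carbon end of the chain to the oxygen. N3-C8 forms, linking the nitrogen end to the carbonyl carbon. A ring of five atoms closes in the product, and going round it we meet C8, N3, N7, C1 and O4.

Within the original molecules, O4-C8 drops to a single bond. C1-N7, triple as drawn in the reactant, is a double bond in the product. N7-N3 is drawn as a single bond on both sides.

In the product no atom carries a formal charge. N3 keeps its hydrogen and has C8 as a new neighbour. C1 keeps its hydrogen and has O4 as a new neighbour. C8 keeps its methyl group and its hydrogen, and it is now bonded to both N3 and O4.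

At the saddle point between the two ends of the path, the reacting atoms C1, N7, N3, C8 and O4 form a ring of five atoms.

How far a bond has come means the share that it has made of its change in Wiberg bond order between the path's two ends; energies are electronic, at B3LYP-D3(BJ)/def2-SVP, in the gas phase, counted from the complex of the two partners. The step has a barrier of 11.9 kcal/mol and a reaction energy of -44.8 kcal/mol. The saddle point in numbers: C1-O4 2.08 Å (bond order 0.26) and N3-C8 2.15 Å (bond order 0.32). There the two forming bonds have come 29% of their way on the mean; in its class, 54 steps computed alike, the median is 26% and eight of ten lie between 25% and 29%: this step lies at the upper edge of that span, within a point of its end. Halved at the median of their reaction energies, -42.9 kcal/mol, these steps show a median of 26% at the saddle points of the more downhill half and of 27% in the other half: within a point of each other: in this class the two halves do not part; this step is of the more downhill half. Over 154 classes computed alike the classes' saddle points lie at a median of 26% in the most downhill third of the classes, by their median reaction energies (-108.0 kcal/mol to -35.0 kcal/mol), of 39% in the middle third and of 51% in the third at the uphill end (-10.0 kcal/mol to +38.3 kcal/mol); this step's class, at -42.9 kcal/mol, stands in the first third; for related steps textbooks know this direction, the more downhill the earlier the saddle point, as the Hammond postulate. In this step's class the bonds have come within 3 points of the class's median in eight of ten or more of the steps: so much to allow for on a next step of the class.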